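In `C[C:2](C)=[CH2:6].C=[C:1](C)[NH:4]N>>C=[C:1](C)[CH2:6][C:2](C)(C)[NH:4]N`, C1-C6 forms, N4-C2 forms, N4-C1 breaks and C2-C6 drops to a single bond. This step is classed by the bonds that change in it: a carbon-carbon bond forms, a carbon-nitrogen bond forms, a carbon-nitrogen bond breaks and a carbon-carbon double bond becomes a single bond; the other members are steps that start from two molecules, taken from a public data set and computed anew, that share this pattern. Membership goes by the changing bonds and by which of them share an atom, not by what else the molecules bear; the largest member has 10 non-hydrogen atoms.

One partner is isobutene, `[CH2:6]=[C:2](C)C`, an alkene in which C2 carries two methyl groups and a double bond to C6, a methylene end with two hydrogens. The other partner, `C=[C:1](C)[NH:4]N`, is a hydrazine with an alkenyl group on one nitrogen. Its C1 carries a methyl group, a double bond to a terminal methylene carbon, and a single bond to N4. N4 carries one hydrogen and a terminal amino nitrogen with two hydrogens. Neither C1 nor C2 bears a hydrogen in the reactants, and neither molecule bears a formal charge. The reacting atoms are C1, C2, N4 and C6, and at the saddle point they form a ring of four atoms, in the sequence C1, C6, C2, N4. In the product, `C=[C:1](C)[CH2:6][C:2](C)(C)[NH:4]N`, C1 bears C6 in place of N4, beside its methyl group and its double bond to the terminal methylene carbon. C6 is a methylene link between C1 and C2. C2 is a saturated carbon bearing two methyl groups, C6 and N4, and N4 bears C2, one hydrogen and the terminal amino nitrogen.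

Both barriers count from the separated molecules, at B3LYP-D3(BJ)/def2-SVP, with geometries and harmonic frequencies of that level, as ideal gases at 298.15 K and 1 atm each; in this class two molecules meet at the saddle point. To reach a free energy of activation the electronic barrier is corrected for zero-point energy, for thermal enthalpy and, through minus the temperature times its change, for entropy. For this step the calculation gives 59.3 kcal/mol in electronic energy and 73.0 kcal/mol in free energy: its correction is +13.7 kcal/mol. +13.9 kcal/mol is the entropy term by itself: where two molecules moved and turned freely, one unit does so at the saddle point, and the rest has become vibration. 210 of this class's steps give a median correction of +14.1 kcal/mol; their middle four fifths span +12.6 kcal/mol to +15.5 kcal/mol; the step told here lies inside that range. The rule to carry over: electronic barrier plus 14.1 kcal/mol gives the barrier in free energy, within 1.5 kcal/mol for at least four in five counted steps. Here: 73.4 kcal/mol by the sum, 73.0 kcal/mol by the calculation: 0.4 kcal/mol apart, inside the margin.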